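`CS[C:6]1=[CH:4][C@@H:7]2[C:10](=O)[O:3][C@H:9]1[C:5](Cl)=[CH:1]2`

Let us start with what sits where on the board. The methylthio group stands on C6 and the chlorine on C5, and C9 lies between those two carbons and carries the ring oxygen O3. At the other end of the bridge, C7 holds the carbonyl carbon C10. C7 and C9 each carry one hydrogen. C6 and C4 share one double bond, and C5 and C1 share the other. The step as drawn is `CS[C:6]1=[CH:4][C@@H:7]2[C:10](=O)[O:3][C@H:9]1[C:5](Cl)=[CH:1]2>>O=[C:10]=[O:3].CS[c:6]1[cH:9][c:5](Cl)[cH:1][cH:7][cH:4]1`. In the ring on the right, the sulfur group on C6 and the chlorine on C5 still flank C9, and the bridge is gone.

As drawn, from left to right, this step is a retro-Diels-Alder loss of carbon dioxide from the bicyclic adduct of a 2-pyrone and an alkyne.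

The two bonds that break are C7-C10 and C9-O3. From these structures the forecaster reasoned that gaining an aromatic ring should drive the step strongly, so the transition state should come early. The forecaster mistakenly argued that sulfur on C6 could feed electron density toward C9 as that carbon developed positive character, though the sulfur lone pair in fact donates through the double bond to C4. From that mistaken premise it reasoned that C9-O3 should stretch first, with C7-C10 lagging. The forecaster pictured a single continuous stage, with no hidden intermediate along the way. On the same premise, the forecaster reasoned that the sulfur group should lower the barrier by stabilizing a polarized transition state.

Before we walk along the path, we fix our terms: barriers are counted from the minimum at the reactant end of the path; unless something else is named they are given in electronic energy, in the gas phase, at B3LYP-D3(BJ)/def2-SVP. By bond order is meant the Wiberg bond order in the IAO basis, by charge the IAO charge.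

Our eye goes to C7-C10 and C9-O3: 2% into the stretch of the path in which the bonds change, the electronic energy at B3LYP-D3(BJ)/def2-SVP in the gas phase stands at 4.9 kcal/mol above the minimum at the reactant end of the path; C7-C10 is 1.57 Å long (bond order 0.87), C9-O3 is 1.58 Å long (0.83).

Where on the path does the transition state lie? The transition state comes at 36% of the stretch of the path in which the bonds change. The blind forecast that the transition state would be early holds: judged by how far the bond changes have come, the transition state is early.

How do C9-O3 and C7-C10 compare at that saddle point? At the transition state, C9-O3 is further along than C7-C10. As for the sequence along the whole path, the blind forecast that C9-O3 would change before C7-C10 along the path has the numbers leaning in its favor: the bond orders put C9-O3 ahead, though the lead is not wide enough on every measure for a firm call. The forecast that the path would run in one stage holds: the path runs in one stage.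

How high is the climb? The calculation gives a 21.0 kcal/mol barrier in electronic energy above the minimum at the reactant end of the path at ωB97M-V/def2-TZVP//B3LYP-D3(BJ)/def2-SVP in the gas phase. For the path itself we write down a 16.6 kcal/mol barrier in electronic energy above the minimum at the reactant end of the path at B3LYP-D3(BJ)/def2-SVP in the gas phase. The blind forecast of 27.0 kcal/mol for the barrier in electronic energy above the minimum at the reactant end of the path at B3LYP-D3(BJ)/def2-SVP in the gas phase was 10.4 kcal/mol too high.

Then we return once more to C7-C10 and C9-O3: 98% into the stretch of the path in which the bonds change, the electronic energy at B3LYP-D3(BJ)/def2-SVP in the gas phase stands at 23.7 kcal/mol below the minimum at the reactant end of the path; C7-C10 is 2.37 Å long (bond order 0.08), C9-O3 is 2.36 Å long (0.02).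

The point at 98% of that stretch is not the path's end: its energy stands 31.3 kcal/mol above the minimum at the product end of the path. For the whole step the calculation arrives at a reaction energy in electronic energy between the minima at the two ends of the path at B3LYP-D3(BJ)/def2-SVP in the gas phase that comes to -55.0 kcal/mol.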